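Which groups sit on the reacting atoms of `C[N:7]([C:8](OCC#N)=[O:6])[Si:9](C)(C)C`? N7 has three neighbours and bears no hydrogen: a methyl group, the trimethylsilyl group through Si9, and the carbonyl carbon C8. C8 bears the doubly bonded O6 and a further, unlabelled oxygen, and that oxygen leads on to a methylene carbon and a cyano group. The atoms N7, C8 and O6 form a chain, with Si9 attached at its nitrogen end.

What stands on the other side of the arrow? It is `C/[N:7]=[C:8](\OCC#N)[O:6][Si:9](C)(C)C`. The two structures are isomers, and each is a neutral molecule.

The step drawn here, read from left to right, is a 1,3-shift of a silyl group from nitrogen to oxygen.

What happens at silicon? The Si9-N7 bond breaks and the Si9-O6 bond forms. Si9 has one of these two heteroatoms as a neighbour on each side of the arrow, and its three methyl groups stay on it.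

What happens along the chain? C8 stays bonded to both N7 and O6. The N7-C8 bond rises to a double bond. The C8-O6 bond drops to a single bond.

Which parts stand outside the change? The methyl group stays on N7. The unlabelled oxygen stays on C8, and it still carries the methylene carbon and the cyano group.

What is new in the product? O6 now links C8 and Si9 by two single bonds, N7 bears the methyl group and its double bond to C8, and C8 carries two singly bonded oxygens.

Counted from the reactant at its lowest located minimum; in this class one molecule passes through the saddle point; all at B3LYP-D3(BJ)/def2-SVP in the gas phase, the geometries and harmonic frequencies too. The energy that vibrations keep at absolute zero, the zero-point energy, differs between starting point and saddle point: that difference is added. 26.2 kcal/mol in electronic energy, 25.4 kcal/mol with zero-point energy: a correction of -0.8 kcal/mol. Four in five of 104 counted reactions of the class show a correction from -0.8 kcal/mol to -0.3 kcal/mol, median -0.5 kcal/mol. For a further reaction of the class: its electronic barrier less 0.5 kcal/mol, margin 0.3 kcal/mol: enough in at least four of five counted reactions. Here: 25.7 kcal/mol with the median correction, 25.4 kcal/mol by the calculation: 0.3 kcal/mol apart, inside the margin.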